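Step for these notes: `CCCC(C)(C)[C:9]#[CH:2].Cl[B:6](Cl)[Cl:8]>>CCCC(C)(C)/[C:9](=[CH:2]/[Cl:8])[B:6](Cl)Cl`. Bonds to make: C9-B6 and C2-Cl8. Bond to break: B6-Cl8. The step drawn here, read from left to right, is a haloboration of an alkyne, boron and the halogen adding to one side over four centres. The alkyne `[CH:2]#[C:9]C(C)(C)CCC` is terminal: C2 carries the one hydrogen, and C9, its partner in the triple bond, has no hydrogen and carries a quaternary carbon with two methyl groups and a propyl chain on it. The other molecule, `Cl[B:6](Cl)[Cl:8]`, is boron trichloride: B6 is three-coordinate with three chlorines, and Cl8 is the one of those three that ends up on carbon. No atom in either molecule carries a formal charge. New in the product `CCCC(C)(C)/[C:9](=[CH:2]/[Cl:8])[B:6](Cl)Cl`: C9 bears B6, and C2 bears Cl8 next to its hydrogen, with C9-C2 now drawn as a double bond where the alkyne had a triple one. B6 now bears two chlorines and C9, and Cl8 stands cis to B6 on that double bond.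

Gas phase, electronic energies, barriers from the separated molecules; the geometries come from B3LYP-D3(BJ)/def2-SVP. +5.4 kcal/mol: by so much this step's barrier moves from B3LYP-D3(BJ)/def2-SVP, 12.9 kcal/mol, to B3LYP-D3(BJ)/def2-TZVP, 18.3 kcal/mol. The moves of 87 steps computed alike in its class have the median +4.1 kcal/mol; eight of ten of those steps lie between +2.8 kcal/mol and +5.2 kcal/mol: this step lies over the upper end of that span. The barrier at B3LYP-D3(BJ)/def2-TZVP of a next step computed alike is estimated by its barrier at B3LYP-D3(BJ)/def2-SVP with the class's median added, give or take 1.3 kcal/mol: among the steps counted the allowance covered eight of ten or more. With no median added, this step's two barriers, 12.9 kcal/mol and 18.3 kcal/mol, are 5.4 kcal/mol apart; after the median is added the sum, 17.0 kcal/mol, stands 1.3 kcal/mol away, within the allowance; that allowance is the span's longer side from the median: a step can lie beyond the end nearer the median and within the allowance. The 87 steps counted include this step.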